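I start with the groups on the reacting atoms in `C[C:2](=[CH2:9])[O:4][CH2:1][C:7]#[C:8]c1ccc(Br)cc1>>C[C:2]([CH2:9][C:8](c1ccc(Br)cc1)=[C:7]=[CH2:1])=[O:4]`. C2 carries a methyl group and a double bond to the methylene end C9. O4 joins C2 to the methylene carbon C1. C1 sits on the alkyne carbon C7. C8, the other alkyne carbon, bears the bromophenyl ring.

Now the bonds. C9-C8 forms. O4-C1 breaks. C2-O4 rises to a double bond. C9-C2 drops to a single bond. C1-C7 gains double-bond character. C7-C8 drops from a triple to a double bond. The reacting atoms form a ring of six atoms at the transition state: C9, C2, O4, C1, C7, C8. On the right I read a methyl ketone and an allene.

The step drawn here, read from left to right, is a propargyl Claisen-type [3,3]-sigmatropic rearrangement to an allene.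

What should that look like from the structures alone? The forecaster reasoned that a carbonyl and a new carbon-carbon single bond should pay for the lost carbon-carbon double bond and carbon-oxygen single bond. The forecaster reasoned that the transition state should then be central, with substantial reorganization of the bonds. The forecaster expected O4-C1 to loosen first and C9-C8 to tighten on the way down. The forecaster argued that the bromophenyl ring on C8 and the methyl group on C2 should lower the barrier, but that turning a linear alkyne into an allene should cost extra. The forecaster concluded that a single transition state should stand on a path of a single stage.

Time to commit to numbers. Energies are given in electronic energy at B3LYP-D3(BJ)/def2-SVP in the gas phase and a barrier is counted from the minimum at the reactant end of the path, unless something else is named. Charges are IAO charges and bond orders are Wiberg bond orders in the IAO basis.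

Where does the transition state lie? The transition state lies at 41% of the stretch of the path in which the bonds change. C9-C8 and O4-C1 are the bonds to look at there. At 41% of the stretch of the path in which the bonds change, the electronic energy at B3LYP-D3(BJ)/def2-SVP in the gas phase is 25.5 kcal/mol above the minimum at the reactant end of the path, with C9-C8 at 2.18 Å (bond order 0.35), O4-C1 at 1.79 Å (0.52).

How high is that point? I get a barrier that comes to 29.9 kcal/mol in electronic energy above the minimum at the reactant end of the path at ωB97M-V/def2-TZVP//B3LYP-D3(BJ)/def2-SVP in the gas phase. Beside it stands a barrier that comes to 25.5 kcal/mol in electronic energy above the minimum at the reactant end of the path at B3LYP-D3(BJ)/def2-SVP in the gas phase. The blind forecast of 29.0 kcal/mol for the barrier in electronic energy above the minimum at the reactant end of the path at B3LYP-D3(BJ)/def2-SVP in the gas phase proved 3.5 kcal/mol too high.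

How far have the two bonds moved at the transition state? The blind forecast that the transition state would be central holds: the two forming and breaking bonds have made 40% of their change in bond order at the transition state, on average: by that measure (under 40% early, over 60% late) it is central; where it lies on the way, in per cent of the stretch, is another measure.

Do the two bonds change together or one after the other? O4-C1 is half changed at 45% of the stretch of the path in which the bonds change, and C9-C8 is half changed at 51% of that stretch. The blind forecast that O4-C1 would change before C9-C8 along the path has the numbers leaning its way: they put O4-C1 ahead, though not by enough on every measure for a firm call.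

As for the shape of the path, the forecast that the path would run in one stage holds: along the path the bonds change in one stage.

I check C9-C8 and O4-C1 again. At 99% of the stretch of the path in which the bonds change, the electronic energy at B3LYP-D3(BJ)/def2-SVP in the gas phase is 6.6 kcal/mol below the minimum at the reactant end of the path, with C9-C8 at 1.58 Å (bond order 0.92), O4-C1 at 2.39 Å (0.04).

The path goes on beyond the point at 99% of that stretch: the energy there is still 18.0 kcal/mol above the minimum at the product end of the path. The calculation gives a reaction energy of -24.6 kcal/mol in electronic energy between the minima at the two ends of the path at B3LYP-D3(BJ)/def2-SVP in the gas phase.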